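How close can a forecast made from the structures alone come to the barrier and the transition state of this step?

Start with what the forecaster could see, and what it could not. It saw the structures, the bonds that change and what was asked, and it saw no number of the calculation. The reaction as drawn is `CC(C)/[CH:4]=[S+:7]/[O-:2].CCCC[C:9]#[CH:6]>>CCCC[C:9]1=[CH:6][O:2][S:7][C@H:4]1C(C)C`. The step drawn here, read from left to right, is a 1,3-dipolar cycloaddition of a sulfine (a thiocarbonyl oxide) to an alkyne. Partner A is `CC(C)/[CH:4]=[S+:7]/[O-:2]`, which bears O2, C4 and S7, and partner B is `[CH:6]#[C:9]CCCC`, which bears C6 and C9.

Read the drawing slowly. C4 carries the isopropyl group and is doubly bonded to S7, and S7 carries O2. C9 carries the butyl chain, and C6 is the terminal carbon of the triple bond. Two bonds form, C4-C9 and O2-C6. The product holds a five-membered ring made of C4, C9, C6, O2 and S7. C4-S7 drops to a single bond, and the triple bond between C9 and C6 becomes a double bond.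

Now follow the forecaster's reasoning. The forecaster expected the isopropyl group on C4 and the butyl chain on C9 to keep the C4-C9 contact the longer of the two. It expected a tighter O2-C6 contact between the small oxygen and the unsubstituted terminal carbon. The forecaster reasoned that the orbital coefficients at O2 and C6 should also favour that contact. For the height of the barrier, the forecaster reasoned that an alkyne should react less readily than an alkene because its stiff pi bond must bend linear carbons toward a trigonal arrangement. It thought that an orbital gap should separate the sulfine from the alkyne. The forecaster inferred its barrier from these two points. The forecaster reasoned that the step should be strongly exothermic because two pi bonds become two sigma bonds, and it concluded that the transition state should be central.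

Now we turn to the calculation. The saddle point has a single imaginary frequency of 441i cm-1, and the path runs in one stage.

Take the carbon-carbon contact next. The optimised structure has C4-C9 measuring 2.26 Å at the transition state. The forecast of 2.30 Å for C4-C9 was 0.04 Å too long, which counts as a hit. At the oxygen terminus, the same structure shows O2-C6 measuring 2.11 Å. The forecast of 2.05 Å for O2-C6 was 0.06 Å too short, which counts as a hit. The new ring then has C4-C9 measuring 1.52 Å at the product end of the path and O2-C6 measuring 1.36 Å.

One convention comes in here: by bond order is meant the Wiberg bond order in the IAO basis, by charge the IAO charge, at B3LYP-D3(BJ)/def2-SVP. The saddle point has C4-C9 with a bond order of 0.33 at the transition state and O2-C6 with a bond order of 0.32. Beside them stand C4-S7 with a bond order of 1.34, C9-C6 with a bond order of 2.47 and S7-O2 with a bond order of 1.14. Next comes the motion across the saddle point: C4-C9 makes up 50% of the stretching of the two forming bonds in the imaginary mode, and O2-C6 makes up 50% of the stretching of the two forming bonds in the imaginary mode. Along the path C4-C9 and O2-C6 change together, and C4-C9 and O2-C6 are about equally far along at the transition state. As for the distance travelled, C4-C9 has made 33% of its change in bond order at the transition state, and O2-C6 has made 28% of its change in bond order. The two forming bonds have made 31% of their change in bond order on average. The blind forecast that the transition state would be central does not hold: this is an early transition state.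

The charges on the atoms of the new carbon-oxygen bond can be read in the same way. On the oxygen side, the calculation sets a charge of -0.79 e on O2 at the reactant end of the path beside a charge of -0.70 e on O2 at the transition state. On the terminal carbon, it sets a charge of -0.25 e on C6 at the reactant end of the path beside a charge of -0.14 e on C6 at the transition state.

Energy remains. Energies are given in electronic energy at ωB97M-V/def2-TZVP//B3LYP-D3(BJ)/def2-SVP in the gas phase, unless something else is named, and a barrier is counted from the separated molecules. For the whole step the calculation has a reaction energy of -51.8 kcal/mol in electronic energy between the separate, relaxed molecules of the two sides at ωB97M-V/def2-TZVP//B3LYP-D3(BJ)/def2-SVP in the gas phase. Distortion comes at a cost for both partners: the electronic distortion energy of partner A at B3LYP-D3(BJ)/def2-SVP in the gas phase, 12.7 kcal/mol, is larger than that of partner B, 10.4 kcal/mol. With the interaction between them included, the 12.7 kcal/mol of electronic energy to distort partner A, the 10.4 kcal/mol of electronic energy to distort partner B and the electronic interaction energy of -10.4 kcal/mol between them add up to the barrier of 12.7 kcal/mol in electronic energy above the separated molecules at B3LYP-D3(BJ)/def2-SVP in the gas phase.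

The surrounding medium comes next: going from the gas phase to the SMD (solvation model based on density) continuum model of toluene at B3LYP-D3(BJ)/def2-SVP, in electronic energy, raises the barrier, counted from the separated molecules, by 1.8 kcal/mol. Likewise, going from the gas phase to the SMD (solvation model based on density) continuum model of acetonitrile at B3LYP-D3(BJ)/def2-SVP, in electronic energy, raises the barrier, counted from the separated molecules, by 2.5 kcal/mol.

The height itself is the final question. The barrier in electronic energy above the separated molecules in the gas phase, always with the saddle point and the minima on both sides as optimised at B3LYP-D3(BJ)/def2-SVP, comes to 12.7 kcal/mol at B3LYP-D3(BJ)/def2-SVP, 21.1 kcal/mol at B3LYP-D3(BJ)/def2-TZVP, 23.8 kcal/mol at M06-2X/def2-TZVP, 12.3 kcal/mol at PBE0-D3(BJ)/def2-SVP and 23.5 kcal/mol at ωB97M-V/def2-TZVP. The blind forecast of 22.0 kcal/mol for the barrier in electronic energy above the separated molecules at ωB97M-V/def2-TZVP//B3LYP-D3(BJ)/def2-SVP in the gas phase was 1.5 kcal/mol too low, which counts as a hit.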